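Take the reaction as drawn and look at which groups sit on the reacting atoms: `C/[N:9]=[C:7](C)/[CH:4]=[C:1](/c1ccc(F)cc1)[CH3:8]>>C[NH:9]/[C:7](C)=[CH:4]\[C:1](c1ccc(F)cc1)=[CH2:8]`. As drawn, from left to right, this step is a [1,5] sigmatropic shift of hydrogen from a methyl group, cis to the imine carbon and facing the lone pair of nitrogen, to the nitrogen of a 1-azadiene, giving a dienamine. What do you see at the carbon end? C8 is the methyl carbon that carries H8, and C1, the carbon it hangs on, bears a para-fluorophenyl group. And at the nitrogen end? N9 carries a methyl group of its own, and C7, its partner in the double bond, carries a second methyl group. C4 bears a single hydrogen. What are the two molecules, then? On the left you have an open-chain conjugated imine with a methyl group on nitrogen; on the right you have the dienamine, with a hydrogen on that same nitrogen and a methylene end at C8. Which atoms are you watching? The chain runs C8, C1, C4, C7, N9: five atoms, with H8 at its two ends in turn. Which bonds to hydrogen change? H8-N9 forms and H8-C8 breaks. And along the chain? C8-C1 rises to a double bond, C1-C4 drops to a single bond, C4-C7 rises to a double bond, and C7-N9 drops to a single bond. In this class one molecule becomes another; both reaction energies are differences between the reactant and the product, each at its lowest located minimum, product side less reactant side; the level is B3LYP-D3(BJ)/def2-SVP in the gas phase, for geometries and harmonic frequencies too; free energies are for ideal gases at 298.15 K, each species at 1 atm; the entropy term of a correction is minus that temperature times the change of entropy, so a loss of entropy gives it a plus sign. In electronic energy the reaction energy is 0.7 kcal/mol, in free energy 2.2 kcal/mol: this step's correction comes to +1.5 kcal/mol. +0.9 kcal/mol is the entropy term by itself: with the count of molecules unchanged, translation carries over and rotation nearly so; beside the entropy term stands +0.6 kcal/mol of zero-point energy and thermal enthalpy. Leaving the class aside and counting all 17,607 computed steps in which one molecule becomes another, none larger than 26 non-hydrogen atoms, the middle one of the corrections is +0.1 kcal/mol; four in five stay between -1.6 kcal/mol and +3.1 kcal/mol; where no class is known, the rule by the count of molecules adds nothing to the electronic reaction energy; keep a margin of 3.0 kcal/mol. Narrowed to this class (193 counted steps) the median correction is +1.1 kcal/mol and four in five fall between +0.3 kcal/mol and +1.9 kcal/mol; the step told here stands inside that range. On a further step of the class the estimate of the reaction energy in free energy is its electronic reaction energy plus 1.1 kcal/mol, with a margin of 0.8 kcal/mol, that range's farthest reach from its median, which covers at least four in five of the counted steps; the two margins come from how far the corrections scatter; the error of the level itself is in neither; 0.8 kcal/mol on a median correction of 1.1 kcal/mol: more than half: what the class adds for a further step is the direction of the correction more than a number. On this step the rule by the count of molecules adds nothing: 0.7 kcal/mol against 2.2 kcal/mol computed, 1.5 kcal/mol apart, inside the count's margin of 3.0 kcal/mol. The class's rule, worked likewise: 0.7 kcal/mol plus 1.1 kcal/mol gives 1.8 kcal/mol, and that lies 0.4 kcal/mol from the computed 2.2 kcal/mol, inside the class's margin of 0.8 kcal/mol; the nearer estimate is the class's.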